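Which bonds have to be made and broken in `C[C:6]#[N+:7][O-:2].CO/[CH:9]=[CH:8]\C>>CO[C@H:9]1[C:6](C)=[N:7][O:2][C@H:8]1C`, and what barrier does this step carry?

As drawn, from left to right, this step is a 1,3-dipolar cycloaddition of a nitrile oxide to an alkene.

Two bonds have to be made: C6-C9 and O2-C8. No atom leaves either molecule, and as drawn no bond breaks outright. The nitrile oxide `C[C:6]#[N+:7][O-:2]` is a chain of three heavy atoms, C6, N7 and O2, with a methyl group on C6. C6-N7 is drawn as a triple bond, N7 carries a formal positive charge, O2 carries a formal negative charge, and N7-O2 is drawn as a single bond. C6 and O2 are the two ends of this chain, and these are the atoms that take up new partners.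

The alkene `C/[CH:8]=[CH:9]\OC` has its double bond between C9 and C8. C9 bears a methoxy group and one hydrogen, C8 bears a methyl group and one hydrogen, and the two groups are drawn cis across the double bond. As drawn, C6 is joined to the methoxy-bearing C9, and O2 to the methyl-bearing C8.

In the same step, C6-N7 drops to a double bond and C9-C8 drops to a single bond. N7-O2 stands as a single bond in the drawings on both sides. At the saddle point the reacting atoms C6, N7, O2, C8 and C9 form a ring of five atoms.

What is new in the product `CO[C@H:9]1[C:6](C)=[N:7][O:2][C@H:8]1C` is a five-membered ring closed by C6-C9 and O2-C8, with nitrogen and oxygen as neighbours and no formal charges; C9 and C8 are now stereocentres.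

Counted from the separated molecules; in this class two molecules meet at the saddle point; all at B3LYP-D3(BJ)/def2-SVP in the gas phase, the geometries and harmonic frequencies too.

Vibrations keep half a quantum each even at absolute zero: the zero-point energy; its change on the way to the saddle point goes into the barrier.

A correction of +0.7 kcal/mol leads from 13.3 kcal/mol in electronic energy to 14.0 kcal/mol with zero-point energy.

1,460 reactions counted for the class: a median correction of +0.8 kcal/mol, four in five between +0.2 kcal/mol and +1.2 kcal/mol.

A margin of 0.6 kcal/mol around the electronic barrier plus 0.8 kcal/mol took in at least four in five of these reactions: keep it for a further reaction.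

13.3 kcal/mol plus 0.8 kcal/mol makes 14.1 kcal/mol; computed: 14.0 kcal/mol; the gap, 0.1 kcal/mol, lies inside the margin.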